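`CC/[CH:9]=[N+:8](/C)[O-:5].C[Se][CH:2]=[CH2:3]>>CC[C@@H:9]1[N:8](C)[O:5][C@@H:2]([Se]C)[CH2:3]1`

`CC/[CH:9]=[N+:8](/C)[O-:5].C[CH:2]=[CH2:3]>>CC[C@@H:9]1[N:8](C)[O:5][C@@H:2](C)[CH2:3]1`

As drawn, from left to right, either reaction is a 1,3-dipolar cycloaddition of a nitrone to an alkene.

The single change between the two structures stands on C2 of the alkene: the methylseleno member has a methylseleno group there, bound to C2 through selenium, and the methyl member has a methyl group, bound through carbon. Everything else in the drawing is common to both. The nitrone is the same molecule in each reaction: C9 carries an ethyl group and a hydrogen and is double-bonded to N8, N8 bears a methyl group and the formal positive charge, and O5 bears the formal negative charge. Each alkene has one substituent, with C3 as its unsubstituted methylene end. In both reactions two bonds form, C9-C3 and O5-C2, and no bond is drawn as breaking outright; C9-N8 drops to a single bond, and C3-C2 drops to a single bond. The changed group sits directly on a reacting atom, one that gains a bond to O5. Each product is a neutral saturated ring of five atoms, running O5, N8, C9, C3, C2, with the ethyl group on C9, a methyl group on N8 and the varied group on C2.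

The two barriers have the same kind of zero: the separated molecules; gaps of 1.0 kcal/mol or less are left uncalled; every barrier below is an electronic energy in the gas phase; one set of geometries, from B3LYP-D3(BJ)/def2-SVP, serves both levels. At B3LYP/def2-SVP the barrier is 16.2 kcal/mol for the methylseleno member and 17.8 kcal/mol for the methyl member; the methylseleno member's is the lower by 1.6 kcal/mol. At B3LYP-D3(BJ)/def2-SVP the calculation gives 7.6 kcal/mol for the methylseleno member and 10.0 kcal/mol for the methyl member, a gap of 2.4 kcal/mol with the methylseleno member as the lower. Between B3LYP/def2-SVP and B3LYP-D3(BJ)/def2-SVP the two barriers move by -8.6 kcal/mol (the methylseleno member) and -7.8 kcal/mol (the methyl member); the methyl member's barrier less the methylseleno member's makes a gap of +1.6 kcal/mol before the change and of +2.4 kcal/mol after, a move of 0.8 kcal/mol. With 348 pairs of 443 reactions of this class counted, a gap moves by 0.5 kcal/mol in the median where a barrier moves by 8.8 kcal/mol (sizes alone), and by 0.9 kcal/mol or less in eight pairs of ten; taken over the 245 pairs whose gap is called at B3LYP/def2-SVP: the same order at B3LYP-D3(BJ)/def2-SVP in 228, the other order in none, too close to call in 17; this pair is among those counted. If a further pair of this class is in question, carry the gap over from B3LYP/def2-SVP to B3LYP-D3(BJ)/def2-SVP unchanged and allow 0.9 kcal/mol, which covers eight cases of ten; the barriers themselves move at least twice as far: 8.8 kcal/mol in the median against 0.5 kcal/mol; these numbers are on the change of level alone, not on how true either level is. This pair's gap moves by 0.8 kcal/mol, within the allowance of 0.9 kcal/mol; the order of the two holds, with the methylseleno member the lower at B3LYP/def2-SVP as at B3LYP-D3(BJ)/def2-SVP.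

How often such an estimate holds was counted on some computed cases of the class; for further cases it may hold less often.

The members are compared by their endo transition states, and the exo ones are left out.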